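`[CH:3]#[N+:6][NH-:8].CC(=O)O[C:5]1=[CH:2]CCC1`

An acetoxy group sits on C5 of the alkene `CC(=O)O[C:5]1=[CH:2]CCC1`, a hydrogen sits on C2 at the opposite end of its double bond, and the nitrile imine `[CH:3]#[N+:6][NH-:8]` carries one hydrogen on each of its ends, C3 and N8. The product drawn for the step is `CC(=O)O[C@:5]12CCC[C@H:2]1[NH:8][N:6]=[CH:3]2`. As drawn, from left to right, this step is a 1,3-dipolar cycloaddition of a nitrile imine to an alkene. The nitrile imine is a chain of three atoms: C3 is tied to N6 by a triple bond and N6 to N8 by a single bond, with the formal positive charge on N6 and the formal negative charge on N8. Beyond its hydrogen, neither C3 nor N8 bears a substituent. The alkene is a cyclopentene, a carbocycle of five atoms in which C5 and C2 are the doubly bonded members and the three remaining ring atoms are methylene groups. One of these methylene groups stands next to C5 and another next to C2. The acetoxy group is attached to C5 through its single-bonded oxygen, and its carbonyl group stands outside the reacting atoms. Two new bonds join the molecules. C3-C5 forms between the carbon end of the nitrile imine and the alkene carbon bearing the acetoxy group, and N8-C2 forms between the nitrogen end and the alkene carbon bearing hydrogen. C5-C2 drops to a single bond. C3-N6, triple in the reactant, is drawn as a double bond in the product, and N6-N8 is drawn as a single bond on both sides. The product has a new ring of five atoms, C3, N6, N8, C2 and C5, which shares C5-C2 with the carbocycle and carries no formal charge. C5 now bears the acetoxy group, C3, C2 and a ring methylene group, and C2 bears N8 and its hydrogen. Barriers from the separated molecules, in electronic energy, in the gas phase, on geometries optimised at B3LYP-D3(BJ)/def2-SVP. Between B3LYP-D3(BJ)/def2-SVP and B3LYP-D3(BJ)/def2-TZVP this step's barrier moves by +3.1 kcal/mol: from 4.8 kcal/mol to 7.9 kcal/mol. The 173 steps of its class computed alike show +2.6 kcal/mol in the median for that change, eight of ten between +2.1 kcal/mol and +3.9 kcal/mol: this step lies inside that span. A next step of this class computed alike: its barrier at B3LYP-D3(BJ)/def2-SVP plus the class's median, give or take 1.3 kcal/mol, is what to expect at B3LYP-D3(BJ)/def2-TZVP: it held in eight of ten or more of these steps. This step's own sum, 7.4 kcal/mol, misses its barrier at B3LYP-D3(BJ)/def2-TZVP by 0.5 kcal/mol: within the allowance; taken as it is, the barrier at B3LYP-D3(BJ)/def2-SVP misses that at B3LYP-D3(BJ)/def2-TZVP by 3.1 kcal/mol; this step is one of the 173 steps counted.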